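`CC(C)CC1([S@H+:1][SiH2-:6])CC1`

You need to make Si6-H1 and break S1-H1 in this reaction: `CC(C)CC1([S@H+:1][SiH2-:6])CC1>>CC(C)CC1([S:1][SiH3:6])CC1`. The step drawn here, read from left to right, is a shift of a hydrogen from sulfur to silicon in the Lewis adduct of a silylene with a single thiol molecule, the second half of the insertion into the S-H bond, computed in the gas phase. What do you see in the reactant, `CC(C)CC1([SH+:1][SiH2-:6])CC1`? S1 carries a formal positive charge and has three bonds: to H1, to Si6 and to a carbon of a three-membered ring. Si6 carries a formal negative charge and, beside S1, holds two hydrogens of its own. That ring carbon also bears an isobutyl group. And what do you see in the product, `CC(C)CC1([S:1][SiH3:6])CC1`? Both formal charges are gone. S1 is now a neutral sulfur with two bonds, one to the ring carbon and one to Si6. Si6 holds three hydrogens, and H1 is one of them. The zero of every barrier is the reactant at its lowest located minimum; every structure stays as optimised in the gas phase; a solvent model changes the energy alone; barriers are told in electronic energy, at B3LYP-D3(BJ)/def2-SVP. From the gas phase to a conductor-like polarizable continuum model of acetonitrile this step's barrier goes from 15.3 kcal/mol to 19.7 kcal/mol; the shift with the change of medium is +4.4 kcal/mol. Looking at all 141 counted steps of this class, the barrier shifts by a median of +3.7 kcal/mol, in eight of ten steps by +2.8 kcal/mol to +4.6 kcal/mol; this step belongs to those counted and lies within that span. With a further step of the class in view, the class's rule gives that step's barrier in the conductor-like model of acetonitrile as the one in the gas phase plus 3.7 kcal/mol, plus or minus 0.9 kcal/mol (so far does the span reach from its median); that margin is on the change of medium alone. For the step at hand, 15.3 kcal/mol plus 3.7 kcal/mol gives 19.0 kcal/mol; the calculation in the conductor-like model of acetonitrile gives 19.7 kcal/mol, so that 0.7 kcal/mol lies between the two, inside the margin; had nothing been added, 4.4 kcal/mol would lie between the two.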